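Note to self, read the drawing before anything else: `C[N-:1][N+:5]#[C:4]c1ccc(F)cc1.[CH2:3]=[CH2:2]>>C[N:1]1[N:5]=[C:4](c2ccc(F)cc2)[CH2:3][CH2:2]1`. N1 carries a methyl group and a formal negative charge. Its neighbour N5 carries the formal positive charge and is triple-bonded to C4, and C4 carries the fluorophenyl ring. On the other molecule, C2 and C3 are plain methylene ends joined by a double bond, with no substituent on either.

The step drawn here, read from left to right, is a 1,3-dipolar cycloaddition of a nitrile imine to an alkene. Partner A is `C[N-:1][N+:5]#[C:4]c1ccc(F)cc1`, which bears N1, C4 and N5, and partner B is `[CH2:3]=[CH2:2]`, which bears C2 and C3.

Two bonds form, C4-C3 and N1-C2. C3-C2 drops to a single bond and C4-N5 drops to a double bond. The product is a five-membered ring of N1, N5, C4, C3 and C2, with the methyl group still on N1 and the fluorophenyl ring still on C4.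

The forecaster reasoned that the plain alkene could not bias the bonding, so any imbalance would have to come from partner A. The forecaster expected the occupied frontier orbital of partner A to have its largest lobe on C4 and to drive the addition. The forecaster concluded that the carbon end should engage the alkene first and that C4-C3 would be further along than N1-C2 at the transition state. The forecaster judged that partner A should be reactive and bend easily. It reasoned that the aryl ring would stabilise partner A slightly and that this would make the barrier somewhat taller than for the same compound without the ring. The forecaster guessed a value for that barrier and for each forming distance.

Now the transition state itself. The calculation locates it with a single imaginary frequency of 279i cm-1. The optimised structure has 2.37 Å for C4-C3 and 2.43 Å for N1-C2 at the transition state. The forecast of 2.22 Å for C4-C3 proved 0.15 Å too short, which counts as a hit. The forecast of 2.42 Å for N1-C2 proved 0.01 Å too short, which counts as a hit. For comparison, the finished ring has a C4-C3 distance of 1.52 Å at the product end of the path and an N1-C2 distance of 1.47 Å.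

How far has each forming bond come? By bond order is meant the Wiberg bond order in the IAO basis, by charge the IAO charge, at B3LYP-D3(BJ)/def2-SVP. C4-C3 stands at 22% of its change in bond order at the transition state, and N1-C2 stands at 20% of its change in bond order. The bond order of C4-C3 at the transition state, 0.23, and that of N1-C2, 0.21, are about the same, and the structure has a synchronicity of 0.94 at the transition state. The blind forecast that C4-C3 would be further along than N1-C2 at the transition state does not hold: C4-C3 and N1-C2 are about equally far along at the transition state. The other bonds of the ring stand at a C4-N5 bond order of 2.02 at the transition state, a C3-C2 bond order of 1.75 and an N1-N5 bond order of 1.46. The path runs in one stage, and the saddle point is early.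

Next, how high is the climb? Convention for the energies: unless something else is named, barriers are counted from the separated molecules and given in electronic energy, in the gas phase, at ωB97M-V/def2-TZVP//B3LYP-D3(BJ)/def2-SVP. The computed height is a barrier of 5.0 kcal/mol at ωB97M-V/def2-TZVP//B3LYP-D3(BJ)/def2-SVP in the gas phase, in electronic energy, above the separated molecules. The blind forecast of 11.0 kcal/mol for the barrier in electronic energy above the separated molecules at ωB97M-V/def2-TZVP//B3LYP-D3(BJ)/def2-SVP in the gas phase proved 6.0 kcal/mol too high.

What does it cost to bend each partner into shape? The electronic distortion energy of partner B at B3LYP-D3(BJ)/def2-SVP in the gas phase, 2.1 kcal/mol, is smaller than that of partner A, 9.0 kcal/mol. Against that cost stands an electronic interaction energy of -9.8 kcal/mol between the two distorted partners at the transition state at B3LYP-D3(BJ)/def2-SVP in the gas phase.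

Where does the step end? The calculation closes it with a -72.8 kcal/mol reaction energy at ωB97M-V/def2-TZVP//B3LYP-D3(BJ)/def2-SVP in the gas phase, in electronic energy, between the separate, relaxed molecules of the two sides.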